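`C[C:1]#[N+:4][CH-:5]/[CH:9]=[C:7](/C(F)(F)F)[CH3:10]`

Notes to self on this step. Groups around the reacting atoms, as drawn: C1 carries a methyl group and is tied to N4 by a triple bond, and N4 carries the formal positive charge. C5, on the other side of N4, carries the formal negative charge and one hydrogen. C5 is joined to C9, and C9 has a double bond to C7. C7 holds a trifluoromethyl group and the methyl carbon C10, and H10 is one of the three hydrogens on C10. So the carbon that takes H10 and the carbon that gives it up stand at the two ends of a chain: C1, N4, C5, C9, C7, C10.

Written out, the reaction is `C[C:1]#[N+:4][CH-:5]/[CH:9]=[C:7](/C(F)(F)F)[CH3:10]>>C/[CH:1]=[N:4]/[CH:5]=[CH:9]\[C:7](C(F)(F)F)=[CH2:10]`. The step drawn here, read from left to right, is a [1,6] shift of hydrogen from a methyl group, cis to the dipole on the far carbon of the vinyl group, to the nitrile carbon of a C-vinyl nitrile ylide, giving a 2-azatriene.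

In the drawing one bond forms, H10-C1, and one breaks, H10-C10. One note for later: bond orders are Wiberg bond orders in the IAO basis. Along the drawn chain, C10-C7 rises to a double bond, C9-C5 rises to a double bond, and C7-C9 drops to a single bond. C10 is a methylene end in the product, double-bonded to C7, which keeps the trifluoromethyl group. C1 keeps its methyl group, holds the former H10 and has a double bond to N4. C5 and C9 each carry one hydrogen on both sides of the reaction. The product as drawn carries no formal charges on N4 or C5.

For the energies, what follows is electronic energy at B3LYP-D3(BJ)/def2-SVP in the gas phase, with each barrier counted from the minimum at the reactant end of the path, wherever nothing else is named. The path has a single stage. The atoms to watch are H10, C1 and C10: at 25% of the stretch of the path in which the bonds change, the electronic energy at B3LYP-D3(BJ)/def2-SVP in the gas phase is 7.3 kcal/mol above the minimum at the reactant end of the path, with H10-C1 at 1.85 Å (bond order 0.10), H10-C10 at 1.13 Å (0.84).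

Where on the way from C10 to C1 does the transition state lie? The transition state is reached at 56% of the stretch of the path in which the bonds change. What height does the calculation find for it? The climb comes out as a barrier of 11.9 kcal/mol in electronic energy above the minimum at the reactant end of the path at B3LYP-D3(BJ)/def2-SVP in the gas phase. Next to it stands a barrier of 13.6 kcal/mol in electronic energy above the minimum at the reactant end of the path at ωB97M-V/def2-TZVP//B3LYP-D3(BJ)/def2-SVP in the gas phase. How far have the two bonds on H10 changed at that point, going by bond order? The two forming and breaking bonds have made 44% of their change in bond order at the transition state, on average: by that measure (under 40% early, over 60% late) it is central; where it lies on the way, in per cent of the stretch, is another measure.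

Back to H10 and its two carbons, C1 and C10: at 96% of the stretch of the path in which the bonds change, the electronic energy at B3LYP-D3(BJ)/def2-SVP in the gas phase is 1.7 kcal/mol below the minimum at the reactant end of the path, with H10-C1 at 1.11 Å (bond order 0.86), H10-C10 at 2.00 Å (0.05). At 96% of that stretch the path is not yet at its end: the energy there lies 13.7 kcal/mol above the minimum at the product end of the path. The calculation gives a -15.4 kcal/mol reaction energy in electronic energy between the minima at the two ends of the path at B3LYP-D3(BJ)/def2-SVP in the gas phase.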